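The forecaster could see the structures, the bonds that change, the level, the medium and what was asked. It could see no number of the calculation: no energy, no distance, no bond order. The step as drawn is `Br[C:4]([CH:2]=[C:5]=[O:7])=[O:10].C[C:8]#[C:6]C>>C[c:8]1[o:10][c:4](Br)[cH:2][c:5](=[O:7])[c:6]1C`. As drawn, from left to right, this step is a [4+2] cycloaddition of an alpha-oxoketene with an alkyne to a 4H-pyran-4-one. Partner A is `[O:7]=[C:5]=[CH:2][C:4](=[O:10])Br`, which bears C2, C4, C5, O7 and O10, and partner B is `C[C:8]#[C:6]C`, which bears C6 and C8.

What do the drawings themselves settle? Two bonds form, O10-C8 and C5-C6. In partner A, C5 is the ketene carbon, double-bonded to O7 and to C2, while C4 carries the bromine and the carbonyl oxygen O10. In partner B, C6 and C8 are the two ends of the triple bond, and each bears a methyl group. The drawn product holds a six-membered ring. Its ring atoms run O10, C4, C2, C5, C6, C8, and O7 stays outside the ring as a carbonyl oxygen on C5.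

How far along should each new bond be at the transition state? The forecaster pictured partner A as a four-atom unit running from O10 through C4 and C2 to C5. It reasoned that C5 would be the most electrophilic site of that unit. The forecaster thought that the bromine on the carbonyl would only heighten that appetite. It reasoned that C6 would attack C5. It thought that positive character would develop on C8 and that O10 would capture that carbon. The forecaster expected C5-C6 to be well advanced at the transition state. It expected O10-C8 to lag well behind.

How high should the climb be? The forecaster reasoned that ring closures of this kind should be easy. It also reasoned that an alkyne should be a poorer partner than an alkene, since its triple bond would be stiff and its p orbitals less available. It thought that the methyl groups would add some cost against the bromine-bearing arm. The forecaster concluded with one figure for the climb from the complex of the two partners.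

What should the saddle point look like overall? The forecaster reasoned that C5-C6 would be largely in place and that O10-C8 would be at its very start. It concluded that the transition state would be central.

How high is the climb in the calculation? What follows is electronic energy at ωB97X-D/def2-TZVP on geometries from B3LYP-D3(BJ)/def2-SVP in the gas phase wherever nothing else is named, with each barrier counted from the complex of the two partners. The climb comes out as a 23.9 kcal/mol barrier in electronic energy above the complex of the two partners at ωB97X-D/def2-TZVP//B3LYP-D3(BJ)/def2-SVP in the gas phase. The blind forecast of 22.0 kcal/mol for the barrier in electronic energy above the complex of the two partners at ωB97X-D/def2-TZVP//B3LYP-D3(BJ)/def2-SVP in the gas phase came out 1.9 kcal/mol too low, which counts as a hit. The path then ends with a reaction energy of -41.7 kcal/mol in electronic energy between the minima at the two ends of the path at ωB97X-D/def2-TZVP//B3LYP-D3(BJ)/def2-SVP in the gas phase.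

Which orbitals face each other across the two partners? The calculation places the HOMO of partner A at -7.9 eV at B3LYP-D3(BJ)/def2-SVP and the LUMO of partner A at -2.5 eV at B3LYP-D3(BJ)/def2-SVP. Opposite them stand the HOMO of partner B at -6.8 eV at B3LYP-D3(BJ)/def2-SVP and the LUMO of partner B at 1.5 eV at B3LYP-D3(BJ)/def2-SVP. Between the two partners, the gap from the HOMO of partner A to the LUMO of partner B at B3LYP-D3(BJ)/def2-SVP, 9.4 eV, is larger than the gap from the HOMO of partner B to the LUMO of partner A at B3LYP-D3(BJ)/def2-SVP, 4.2 eV.

Where do the reacting atoms stand at the saddle point? The optimised structure has a C5-C6 distance of 1.76 Å at the transition state. The forecast of 2.05 Å for C5-C6 came out 0.29 Å too long. The other new bond shows an O10-C8 distance of 2.45 Å. The forecast of 2.60 Å for O10-C8 came out 0.15 Å too long, which counts as a hit. The finished ring has a C5-C6 distance of 1.48 Å at the product end of the path and an O10-C8 distance of 1.38 Å.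

By bond order is meant the Wiberg bond order in the IAO basis, by charge the IAO charge, at B3LYP-D3(BJ)/def2-SVP. How far has each new bond come, and what has happened around it? The bond order of C5-C6 at the transition state, 0.59, is larger than that of O10-C8, 0.08. Within partner A the computed structure has a bond order of 1.28 for C4-C2 at the transition state, a bond order of 1.35 for C2-C5 and a bond order of 1.72 for O10-C4. Beside these stand a bond order of 1.78 for O7-C5 and a bond order of 2.22 for C8-C6. Charges come next, and the calculation pairs C5 with a charge of 0.51 e at the reactant end of the path with C5 with a charge of 0.38 e at the transition state. At the alkyne end it pairs C8 with a charge of -0.06 e at the reactant end of the path with C8 with a charge of 0.19 e at the transition state. C5-C6 has covered 56% of the way to its product bond order, and O10-C8 has covered 8% of the way to its product bond order. The two forming bonds have made 32% of their change in bond order on average. The blind forecast that the transition state would be central does not hold: the saddle point is early.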